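I start with the drawing, `CC=[C:1]=[C:6]([OH:8])[OH:4]`. C6 carries two hydroxyl groups, O8 and O4. C6 is double bonded to C1. C1 is double bonded again to a carbon that bears a methyl group and a hydrogen. C1 itself has no substituent beyond these two carbons.

Now the product, `[H]/[O+:4]=[C-:6]\[C:1](=C/C)[OH:8]`. O8 sits on C1. C6 keeps only O4 and C1 as neighbours. It is drawn with a negative formal charge, and O4 with a positive one. The whole change reads `CC=[C:1]=[C:6]([OH:8])[OH:4]>>[H]/[O+:4]=[C-:6]\[C:1](=C/C)[OH:8]`.

I commit to the bond list. O8-C1 forms. C6-O8 breaks. The hydroxyl group moves from one carbon to its neighbour. At the transition state C1, C6 and O8 make a ring of three atoms, and O4 stands outside it.

What would a forecaster say from the structures alone? The forecaster pictured O8 bridging the two carbons, partly bound to each. The forecaster thought oxygen a reluctant group for such a shift, and it reasoned that the new bond needs an oxygen lone pair while the old bond is only partly gone. The forecaster judged the product to be a species of high energy, so the step should cost energy. From that the forecaster inferred that the transition state would be late. The forecaster argued that the old bond must lengthen so that the oxygen could swing over, so it expected C6-O8 to change before O8-C1. It expected one continuous motion with no resting place between, a single stage. The barrier was expected to be that of a difficult shift to a costly product.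

Now I walk the path. I need conventions. For the energies, the level is B3LYP-D3(BJ)/def2-SVP in the gas phase and the energies are given in electronic energy, unless something else is named; a barrier is counted from the minimum at the reactant end of the path. For the bonds, by bond order is meant the Wiberg bond order in the IAO basis.

I look at the triangle on the way up, with O8 between its two carbons. 24% into the stretch of the path in which the bonds change, the electronic energy at B3LYP-D3(BJ)/def2-SVP in the gas phase stands at 71.6 kcal/mol above the minimum at the reactant end of the path; O8-C1 is 1.89 Å long (bond order 0.30), C6-O8 is 1.59 Å long (0.75).

Where is the top? The transition state lies at 34% of the stretch of the path in which the bonds change. On the place of the saddle, the blind forecast that the transition state would be late does not hold: judged by how far the bond changes have come, the transition state is central.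

How high is it? The climb comes out as a barrier in electronic energy above the minimum at the reactant end of the path at B3LYP-D3(BJ)/def2-SVP in the gas phase that comes to 76.0 kcal/mol. A second level on the same geometry yields a barrier in electronic energy above the minimum at the reactant end of the path at ωB97M-V/def2-TZVP//B3LYP-D3(BJ)/def2-SVP in the gas phase that comes to 75.9 kcal/mol. Against these heights, the blind forecast of 48.0 kcal/mol for the barrier in electronic energy above the minimum at the reactant end of the path at B3LYP-D3(BJ)/def2-SVP in the gas phase was 28.0 kcal/mol too low.

Next I ask about the two bonds at O8. Where does each pass its midpoint? O8-C1 is half changed at 36% of the stretch of the path in which the bonds change. C6-O8 is half changed at 43% of that stretch. As to the sequence, the blind forecast that C6-O8 would change before O8-C1 along the path is one that these numbers lean against: they put O8-C1 ahead, though not by enough on every measure for a firm call.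

Then I go past the top and look at the same triangle again, now on the product side. What is left between C6 and O8 there? 77% into the stretch of the path in which the bonds change, the electronic energy at B3LYP-D3(BJ)/def2-SVP in the gas phase stands at 48.8 kcal/mol above the minimum at the reactant end of the path; O8-C1 is 1.43 Å long (bond order 0.93), C6-O8 is 2.04 Å long (0.20).

One question remains: does the path pause anywhere? The blind forecast that the path would run in one stage holds: the path has a single stage.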